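Take the step as drawn: `[CH:6]#[N+:5][S-:3].O=C/[CH:9]=[CH:8]/c1ccco1>>O=C[C@H:9]1[S:3][N:5]=[CH:6][C@@H:8]1c1ccco1`. The step drawn here, read from left to right, is a 1,3-dipolar cycloaddition of a nitrile sulfide to an alkene. What can be read off before any calculation? C9 carries the aldehyde group, C8 carries the furan ring, and these two carbons share the alkene. The nitrile sulfide has C6 at one end, S3 at the other and N5 between them. C6-C8 forms, S3-C9 forms, N5-C6 drops from a triple to a double bond, and C8-C9 drops to a single bond.

How hard should this be? The forecaster reasoned that the aldehyde group would pull electron density out of C9. It thought that the furan ring would stabilize developing charge at C8. From the structures one would expect an alkene of this kind to keep the climb in check. The forecaster expected the s-cis path to carry a penalty, since it judged that conformer less favorable than the extended one. And how much energy should the step release? The forecaster expected the two new bonds and the loss of a high-energy dipole to outweigh the lost conjugation with the aldehyde and the furan ring. It reasoned that this lost conjugation would temper the release.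

Before any number, what exactly is being counted? Energies are given in electronic energy at ωB97M-V/def2-TZVP//B3LYP-D3(BJ)/def2-SVP in the gas phase, unless something else is named, and a barrier is counted from the separated molecules. The bare climb comes first: the calculation finds a barrier in electronic energy above the separated molecules at ωB97M-V/def2-TZVP//B3LYP-D3(BJ)/def2-SVP in the gas phase that comes to 7.1 kcal/mol. The blind forecast of 12.5 kcal/mol for the barrier in electronic energy above the separated molecules at ωB97M-V/def2-TZVP//B3LYP-D3(BJ)/def2-SVP in the gas phase lies 5.4 kcal/mol over the calculated value.

Is that bare number enough? Vibrations have to be asked about next. With zero-point energy, the step has a barrier in electronic energy with zero-point energy above the separated molecules at ωB97M-V/def2-TZVP//B3LYP-D3(BJ)/def2-SVP in the gas phase that comes to 8.4 kcal/mol. Going from electronic energy to electronic energy with zero-point energy at B3LYP-D3(BJ)/def2-SVP in the gas phase raises the barrier, counted from the separated molecules, by 1.3 kcal/mol. What does enthalpy do? Here the saddle point stands at a barrier in enthalpy above the separated molecules at ωB97M-V/def2-TZVP//B3LYP-D3(BJ)/def2-SVP in the gas phase that comes to 7.6 kcal/mol. Going from electronic energy to enthalpy at B3LYP-D3(BJ)/def2-SVP in the gas phase moves the barrier, counted from the separated molecules, by 0.5 kcal/mol, which counts as about the same.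

The free energy of activation is the difference in Gibbs free energy between the saddle point and the separated molecules, the quantity that enters the rate constant. For this step the calculation arrives at a barrier in free energy (harmonic, 1 atm) above the separated molecules at ωB97M-V/def2-TZVP//B3LYP-D3(BJ)/def2-SVP in the gas phase that comes to 19.4 kcal/mol. Going from electronic energy to free energy (harmonic, 1 atm) at B3LYP-D3(BJ)/def2-SVP in the gas phase raises the barrier, counted from the separated molecules, by 12.3 kcal/mol. Does the treatment of the low modes matter? Grimme's treatment brings a barrier in free energy (low modes after Grimme, 1 atm) above the separated molecules at ωB97M-V/def2-TZVP//B3LYP-D3(BJ)/def2-SVP in the gas phase that comes to 20.1 kcal/mol. What remains open is the standard state. The harmonic treatment there yields a barrier in free energy (harmonic, 1 M) above the separated molecules at ωB97M-V/def2-TZVP//B3LYP-D3(BJ)/def2-SVP in the gas phase that comes to 17.5 kcal/mol. Grimme's treatment there yields a barrier in free energy (low modes after Grimme, 1 M) above the separated molecules at ωB97M-V/def2-TZVP//B3LYP-D3(BJ)/def2-SVP in the gas phase that comes to 18.2 kcal/mol.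

Where does the step lead? The two sides show a reaction energy in electronic energy between the separate, relaxed molecules of the two sides at ωB97M-V/def2-TZVP//B3LYP-D3(BJ)/def2-SVP in the gas phase that comes to -46.2 kcal/mol. The blind forecast of -36.0 kcal/mol for the reaction energy in electronic energy between the separate, relaxed molecules of the two sides at ωB97M-V/def2-TZVP//B3LYP-D3(BJ)/def2-SVP in the gas phase lies 10.2 kcal/mol over the calculated value. The path shows a reaction energy in electronic energy between the minima at the two ends of the path at ωB97M-V/def2-TZVP//B3LYP-D3(BJ)/def2-SVP in the gas phase that comes to -41.2 kcal/mol. It also has a reaction energy in electronic energy between the minima at the two ends of the path at B3LYP-D3(BJ)/def2-SVP in the gas phase that comes to -29.7 kcal/mol.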